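The two reactants, `C[C:3](=[CH:2]/O)/[C:6](C)=[N:8]/N` and `C[C:3](=[CH:2]/N)/[C:6](C)=[N:8]/N`, differ in one group. Each is an open chain in which C2 is double-bonded to C3, C3 is singly bonded to C6, and C6 is double-bonded to N8. C3 and C6 each carry a methyl group, and N8 carries a further nitrogen. The group that varies stands on C2: a hydroxy group in one member, an amino group in the other. C2 is itself a reacting atom, the carbon at one end of the new bond. C2-N8 forms, and C2, C3, C6 and N8 close into a four-membered ring, as drawn in `C[C:3]1=[C:6](C)[N:8](N)[C@H:2]1O` and `C[C:3]1=[C:6](C)[N:8](N)[C@@H:2]1N`. C3-C2 drops to a single bond, C6-C3 rises to a double bond, and C6-N8 drops to a single bond.

The forecaster reasoned that an amino group on a carbon-carbon double bond would push into the conjugated chain more strongly than a hydroxy group. It reasoned that the amino member would give up more of this stabilization on closing, and that its closure would be more uphill. The forecaster argued that a more uphill closure should carry a higher barrier. It pictured the hydroxy proton turning toward the lone pair on N8 in a contact that would stabilize that transition state. The forecaster thought that the amino lone pair would repel the lone pair on N8. The forecaster expected the hydroxy member to have the lower barrier and guessed a size for the gap.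

Unless something else is named, an energy here is an electronic energy at ωB97M-V/def2-TZVP on geometries from B3LYP-D3(BJ)/def2-SVP in the gas phase, and a barrier is counted from the minimum at the reactant end of the path. The blind forecast that the hydroxy member would have the lower barrier does not hold: the barrier in electronic energy above the minimum at the reactant end of the path at ωB97M-V/def2-TZVP//B3LYP-D3(BJ)/def2-SVP in the gas phase for the amino member, 46.2 kcal/mol, is lower than that for the hydroxy member, 51.2 kcal/mol. On the size of the gap, the blind forecast of 3.0 kcal/mol for the gap by which the hydroxy member would lie below the other, both barriers taken in electronic energy above the minimum at the reactant end of the path at ωB97M-V/def2-TZVP//B3LYP-D3(BJ)/def2-SVP in the gas phase, came out 8.0 kcal/mol too large. Between the two members, the barrier in electronic energy above the minimum at the reactant end of the path at ωB97M-V/def2-TZVP//B3LYP-D3(BJ)/def2-SVP in the gas phase of the hydroxy member lies 5.0 kcal/mol above that of the amino member.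

At the transition state of each member the reacting atoms form a ring of four atoms. The bond to ask about is the new one, at the carbon that carries the varied group. The optimised structures show C2-N8 measuring 2.12 Å at the transition state of the hydroxy member and C2-N8 measuring 2.15 Å at the transition state of the amino member. By bond order is meant the Wiberg bond order in the IAO basis, at B3LYP-D3(BJ)/def2-SVP. Along the path, the transition state is central in both members.

The next question is where the step ends. The reaction energy in electronic energy between the minima at the two ends of the path at ωB97M-V/def2-TZVP//B3LYP-D3(BJ)/def2-SVP in the gas phase for the amino member, 21.1 kcal/mol, is lower than that for the hydroxy member, 23.2 kcal/mol. At this level, the forecaster's guess that the amino member's closure would be more uphill does not hold.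

The level that supplied the geometries offers a further view of the pair. There the calculation comes to a barrier of 52.6 kcal/mol in electronic energy above the minimum at the reactant end of the path at B3LYP-D3(BJ)/def2-SVP in the gas phase for the hydroxy member. Beside it stands a barrier of 45.9 kcal/mol in electronic energy above the minimum at the reactant end of the path at B3LYP-D3(BJ)/def2-SVP in the gas phase for the amino member.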